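Question: for the loss of carbon dioxide from the lactone `N#Cc1ccc([C@@H:3]2[CH:5]=[CH:4][CH2:7][C:1](=O)[O:8]2)cc1`, say which bonds change, where the transition state lies on the path and in what order the two breaking bonds give way.

Answer. The reactant holds a six-membered ring made of C3, C5, C4, C7, C1 and O8. C3 bears the aryl group with its cyano substituent and is bonded to the ring oxygen O8. C1 is the carbonyl carbon, joined to O8 on one side and to the methylene carbon C7 on the other. Between C3 and C7 stands the ring double bond C4-C5. The products are the diene `[CH2:7]=[CH:4]/[CH:5]=[CH:3]/c1ccc(C#N)cc1` and `O=[C:1]=[O:8]`. To get there, two ring bonds are given up: C7-C1 breaks and C3-O8 breaks. The rest is a shift of double bonds. C7-C4 rises to a double bond, C5-C3 rises to a double bond, O8-C1 rises to a double bond, and C4-C5 drops to a single bond. The whole reaction is `N#Cc1ccc([C@@H:3]2[CH:5]=[CH:4][CH2:7][C:1](=O)[O:8]2)cc1>>N#Cc1ccc(/[CH:3]=[CH:5]/[CH:4]=[CH2:7])cc1.O=[C:1]=[O:8]`.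

Three things are open. How high is the top of the path? Where in the stretch of bond change does it lie? Do the carbon-oxygen bond at the benzylic carbon and the carbon-carbon bond at the carbonyl carbon go in one motion, or one after the other?

Two conventions come in here. For the energies, energies are given in electronic energy at B3LYP-D3(BJ)/def2-SVP in the gas phase, unless something else is named, and a barrier is counted from the minimum at the reactant end of the path. For the bonds, the bond orders are of Wiberg's kind, in the IAO basis.

Going from the reactant end, the place to stop is the top of the profile, and what there is to look at there is the pair of ring bonds that must open. In the calculation, at 54% of the stretch of the path in which the bonds change the electronic energy at B3LYP-D3(BJ)/def2-SVP in the gas phase is 32.1 kcal/mol above the minimum at the reactant end of the path, with C7-C1 at 1.73 Å (bond order 0.66), C3-O8 at 2.20 Å (0.26). This point is the saddle point itself: the transition state comes at 54% of the stretch of the path in which the bonds change. The climb up to it comes out as a barrier of 32.1 kcal/mol in electronic energy above the minimum at the reactant end of the path at B3LYP-D3(BJ)/def2-SVP in the gas phase. A single-point energy on the same geometries gives a barrier of 39.5 kcal/mol in electronic energy above the minimum at the reactant end of the path at ωB97M-V/def2-TZVP//B3LYP-D3(BJ)/def2-SVP in the gas phase.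

Beyond the top, the thing to watch is how the carbon dioxide fragment, C1 with O8, stands to the two carbons it is leaving, C7 and C3. Close to the product end, at 96% of the stretch of the path in which the bonds change the electronic energy at B3LYP-D3(BJ)/def2-SVP in the gas phase is 13.3 kcal/mol above the minimum at the reactant end of the path, with C7-C1 at 2.34 Å (bond order 0.09), C3-O8 at 2.45 Å (0.02).

That leaves the question of sequence for the two breaking bonds. The computed path shows that along the path C3-O8 changes before C7-C1.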